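In this molecule a ketone carbonyl and a methylene group bearing an amino group both sit on the same methine carbon, which also carries a methyl group: `CC([C:7](C)=[O:9])[CH2:4]N>>CC1[C:7](C)([OH:9])[CH:4]1N`. The steps of one class all share one pattern of changing bonds between the same elements; in this step a carbon-carbon bond forms, a hydrogen-oxygen bond forms, a carbon-hydrogen bond breaks and a carbon-oxygen double bond becomes a single bond; the members are steps that start from one molecule, taken from two public data sets and computed anew. For the class it counts which bonds change and which of them share an atom, nothing else in the molecule; no member has more than 10 non-hydrogen atoms. The starting material is an open-chain amino ketone with four carbons in its main chain. C7 is the carbonyl carbon: it bears O9 as its doubly bonded oxygen, a methyl group and the methine carbon. C4 is the methylene carbon: it bears the amino group, the methine carbon and two hydrogens, of which H4 is the one that changes partner. C4 and C7 share no bond in the reactant; the methine carbon alone links them. H4 passes from carbon to oxygen: C4-H4 breaks and O9-H4 forms. Between the two carbons, C4-C7 forms, and C7-O9 drops to a single bond. At the saddle point, C4, C7, O9 and H4 form a ring of four atoms. The product is an amino cyclopropanol, `CC1[CH:4](N)[C:7]1(C)[OH:9]`. Its new three-membered ring consists of C4, C7 and the methine carbon; C7 now bears a hydroxyl group and its methyl group, and C4 bears the amino group and one hydrogen. In this class one molecule passes through the saddle point; its barriers here are measured from the minimum at the reactant end of the path, at B3LYP-D3(BJ)/def2-SVP, gas phase, on that level's own geometries and harmonic frequencies. Zero-point energy is what a molecule's vibrations keep at absolute zero; a barrier takes in its change from starting point to saddle point. This step's barrier: 88.5 kcal/mol in electronic energy, 84.3 kcal/mol with zero-point energy; the correction is -4.2 kcal/mol. -3.5 kcal/mol is the median correction over 96 of the class's steps, and -4.5 kcal/mol to -2.6 kcal/mol holds four in five of them; the step told here lies inside that range. The rule to carry over: electronic barrier less 3.5 kcal/mol gives the barrier with zero-point energy, within 1.0 kcal/mol for at least four in five counted steps. What the median correction gives here, 85.0 kcal/mol, misses the computed 84.3 kcal/mol by 0.7 kcal/mol: inside the margin.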